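I start with the drawing, group by group. One molecule is `CC[N:7]=[N+:5]=[N-:6]`. N7 carries the ethyl group. N5 is the central nitrogen, bonded to both N7 and N6. N6 is the terminal nitrogen and carries no other group. The other molecule is `C[C:9](C(=O)C(F)(F)F)=[CH2:1]`. C9 and C1 share the double bond. C9 carries a methyl group and a carbonyl group, and that carbonyl carbon bears a trifluoromethyl group. C1 is the methylene end, with two hydrogens and no other group.

The drawn product is `CC[N:7]1[N:5]=[N:6][CH2:1][C@:9]1(C)C(=O)C(F)(F)F`. I read the connections off it, atom by atom. N7 is now bonded to C9. N6 is now bonded to C1. So two bonds form, N7-C9 and N6-C1. N7-C9 joins the substituted end of the alkene to the nitrogen with the ethyl group. N6-C1 joins the methylene end to the terminal nitrogen. The product holds a ring of five atoms. N7 keeps its ethyl group. C9 keeps its methyl group and its carbonyl group. C9-C1 drops to a single bond. N7-N5 drops to a single bond. No bond to hydrogen changes in the drawing. The trifluoromethyl group and the carbonyl oxygen take no part in the drawn bond changes.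

The step drawn here, read from left to right, is a 1,3-dipolar cycloaddition of an azide to an alkene.

The atoms I follow are N7, C9, N6 and C1. Now I need the path itself. I fix my terms. Energies are given in electronic energy at B3LYP-D3(BJ)/def2-SVP in the gas phase, unless something else is named, and a barrier is counted from the complex of the two partners. The bond orders are of Wiberg's kind, in the IAO basis.

I look at the pair N7 and C9, then the pair N6 and C1. In the calculation, 3% into the stretch of the path in which the bonds change, the electronic energy at B3LYP-D3(BJ)/def2-SVP in the gas phase stands at 8.1 kcal/mol above the complex of the two partners; N7-C9 is 2.53 Å long (bond order 0.04), N6-C1 is 2.57 Å long (0.07).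

Where does the transition state lie on the path? The transition state comes at 47% of the stretch of the path in which the bonds change.

How high does the path go? The climb comes out as a barrier of 18.1 kcal/mol in electronic energy above the complex of the two partners at B3LYP-D3(BJ)/def2-SVP in the gas phase. Beside it stands a barrier of 22.9 kcal/mol in electronic energy above the complex of the two partners at ωB97M-V/def2-TZVP//B3LYP-D3(BJ)/def2-SVP in the gas phase.

How far have the bond changes come at the transition state? Judged by how far the bond changes have come at the transition state, 38% on average (under 40% early, over 60% late), the transition state is early; the per cent of the stretch says where it lies on the way, which is another measure. The path has a single stage. I write that down and go back to the labels.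

I return to N7-C9 and N6-C1 on the computed path. 73% into the stretch of the path in which the bonds change, the electronic energy at B3LYP-D3(BJ)/def2-SVP in the gas phase stands at 9.1 kcal/mol above the complex of the two partners; N7-C9 is 1.94 Å long (bond order 0.56), N6-C1 is 1.64 Å long (0.84). At 73% of that stretch the path is not yet at its end: the energy there lies 24.3 kcal/mol above the minimum at the product end of the path. The calculation finds a reaction energy of -15.2 kcal/mol in electronic energy between the minima at the two ends of the path at B3LYP-D3(BJ)/def2-SVP in the gas phase.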